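In the alkene `C[C:4](C)=[CH:1]C(F)F`, C4 bears two methyl groups and C1 bears a hydrogen and a difluoromethyl group. In the sulfine `[CH2:5]=[S+:8][O-:3]`, the methylene end C5 is joined to S8, and S8 carries the terminal oxygen O3. The step as drawn is `[CH2:5]=[S+:8][O-:3].C[C:4](C)=[CH:1]C(F)F>>C[C:4]1(C)[CH2:5][S:8][O:3][C@H:1]1C(F)F`. As drawn, from left to right, this step is a 1,3-dipolar cycloaddition of a sulfine (a thiocarbonyl oxide) to an alkene.

Which bonds must change? C5-C4 and O3-C1 are the two bonds that form, closing a five-membered ring of C4, C5, S8, O3 and C1. C5-S8 and C4-C1 each drop to a single bond.

What would one expect from these structures? The forecaster reasoned that the two methyl groups on C4 would burden the forming C5-C4 bond. It also expected the sulfine to pay a high cost in distortion. For the reaction energy, two new sigma bonds would replace two pi bonds, one of them a weak sulfur-carbon pi bond. The forecaster expected the weak sulfur-oxygen single bond and the carbon bearing the two methyl groups to give some of that energy back. It expected a solidly exothermic step.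

How high is the barrier? Unless something else is named, an energy here is an electronic energy at ωB97M-V/def2-TZVP on geometries from B3LYP-D3(BJ)/def2-SVP in the gas phase, and a barrier is counted from the separated molecules. The calculation yields a barrier in electronic energy above the separated molecules at ωB97M-V/def2-TZVP//B3LYP-D3(BJ)/def2-SVP in the gas phase that comes to 23.0 kcal/mol. The blind forecast of 21.0 kcal/mol for the barrier in electronic energy above the separated molecules at ωB97M-V/def2-TZVP//B3LYP-D3(BJ)/def2-SVP in the gas phase lies 2.0 kcal/mol under the calculated value and counts as a hit.

What becomes of that number in other kinds of energy? Zero-point energy enters with a barrier in electronic energy with zero-point energy above the separated molecules at ωB97M-V/def2-TZVP//B3LYP-D3(BJ)/def2-SVP in the gas phase that comes to 24.7 kcal/mol. The enthalpy of activation is the difference in enthalpy between the saddle point and the separated molecules: the electronic energy plus zero-point and thermal energy plus the pressure-volume term. Enthalpy brings a barrier in enthalpy above the separated molecules at ωB97M-V/def2-TZVP//B3LYP-D3(BJ)/def2-SVP in the gas phase that comes to 23.8 kcal/mol. Free energy comes next, with a barrier in free energy (harmonic, 1 atm) above the separated molecules at ωB97M-V/def2-TZVP//B3LYP-D3(BJ)/def2-SVP in the gas phase that comes to 38.4 kcal/mol. The treatment of the low modes offers a barrier in free energy (low modes after Grimme, 1 atm) above the separated molecules at ωB97M-V/def2-TZVP//B3LYP-D3(BJ)/def2-SVP in the gas phase that comes to 38.3 kcal/mol. The other standard state leads to a barrier in free energy (harmonic, 1 M) above the separated molecules at ωB97M-V/def2-TZVP//B3LYP-D3(BJ)/def2-SVP in the gas phase that comes to 36.5 kcal/mol. With both choices made, the figure is a barrier in free energy (low modes after Grimme, 1 M) above the separated molecules at ωB97M-V/def2-TZVP//B3LYP-D3(BJ)/def2-SVP in the gas phase that comes to 36.4 kcal/mol.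

What do other levels make of the same geometries? The barrier in electronic energy above the separated molecules in the gas phase, always with the saddle point and the minima on both sides as optimised at B3LYP-D3(BJ)/def2-SVP, comes to 11.3 kcal/mol at B3LYP-D3(BJ)/def2-SVP, 20.9 kcal/mol at B3LYP/6-31G(d), 20.8 kcal/mol at B3LYP-D3(BJ)/def2-TZVP, 20.0 kcal/mol at PBE0-D3(BJ)/def2-TZVP and 23.0 kcal/mol at ωB97M-V/def2-TZVP. Three shifts complete the comparison. Set against B3LYP-D3(BJ)/def2-SVP, B3LYP/6-31G(d)//B3LYP-D3(BJ)/def2-SVP raises the barrier, counted from the separated molecules, by 9.6 kcal/mol, both in electronic energy in the gas phase. Then, set against B3LYP-D3(BJ)/def2-SVP, B3LYP-D3(BJ)/def2-TZVP//B3LYP-D3(BJ)/def2-SVP raises the barrier, counted from the separated molecules, by 9.5 kcal/mol, both in electronic energy in the gas phase. Finally, set against B3LYP-D3(BJ)/def2-SVP, PBE0-D3(BJ)/def2-TZVP//B3LYP-D3(BJ)/def2-SVP raises the barrier, counted from the separated molecules, by 8.7 kcal/mol, both in electronic energy in the gas phase.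

And a continuum medium? Going from the gas phase to a conductor-like polarizable continuum model of acetonitrile at B3LYP-D3(BJ)/def2-SVP, in electronic energy, raises the barrier, counted from the separated molecules, by 2.0 kcal/mol. Then, going from the gas phase to a conductor-like polarizable continuum model of toluene at B3LYP-D3(BJ)/def2-SVP, in electronic energy, raises the barrier, counted from the separated molecules, by 1.1 kcal/mol. Finally, going from the gas phase to the SMD (solvation model based on density) continuum model of toluene at B3LYP-D3(BJ)/def2-SVP, in electronic energy, moves the barrier, counted from the separated molecules, by 0.6 kcal/mol, which counts as about the same.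

Where does the step lead? The step has a reaction energy in electronic energy between the minima at the two ends of the path at ωB97M-V/def2-TZVP//B3LYP-D3(BJ)/def2-SVP in the gas phase that comes to -29.1 kcal/mol. It also shows a reaction energy in electronic energy between the minima at the two ends of the path at B3LYP-D3(BJ)/def2-SVP in the gas phase that comes to -34.1 kcal/mol. The calculation adds a reaction energy in electronic energy between the separate, relaxed molecules of the two sides at ωB97M-V/def2-TZVP//B3LYP-D3(BJ)/def2-SVP in the gas phase that comes to -34.5 kcal/mol. The blind forecast of -29.0 kcal/mol for the reaction energy in electronic energy between the separate, relaxed molecules of the two sides at ωB97M-V/def2-TZVP//B3LYP-D3(BJ)/def2-SVP in the gas phase lies 5.5 kcal/mol over the calculated value.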